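In `CC[C@@:3]1(c2cccc([N+](=O)[O-])c2)[CH2:7][C:6](=O)[O:1]1>>CC[C:3](c1cccc([N+](=O)[O-])c1)=[O:1].O=[C:6]=[CH2:7]` two bonds have to break, C7-C3 and O1-C6, and C7-C6 rises to a double bond and C3-O1 rises to a double bond. The step drawn here, read from left to right, is a [2+2] cycloreversion of a beta-lactone to a ketene and a carbonyl compound.

The ring of `CC[C@@:3]1(c2cccc([N+](=O)[O-])c2)[CH2:7][C:6](=O)[O:1]1` has four members, O1, C3, C7 and C6 in that order around it. O1 is the ring oxygen, bonded to C3 and to C6. C6 is the carbonyl carbon of the lactone: beyond O1 and C7 it carries, by a double bond, an oxygen that has no label and that stays on C6 in the product. C7 is a methylene carbon with two hydrogens, linking C6 to C3. C3 is a quaternary carbon and, as drawn, the one stereocentre of the molecule. Beyond O1 and C7 it bears an ethyl group and a phenyl ring, and that ring carries a nitro group meta to the point of attachment. The ethyl group, the phenyl ring and the nitro group are drawn the same on both sides of the arrow.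

C7-C3 and O1-C6 are opposite sides of the ring, and C3-O1 and C7-C6 end up in separate molecules. New in `CC[C:3](=[O:1])c1cccc([N+](=O)[O-])c1` is the ketone carbonyl: O1 is bonded to C3 alone, and C3 has lost its stereocentre, with the ethyl group and the nitrophenyl ring as its other two substituents. New in `[CH2:7]=[C:6]=O` is the pair of adjacent double bonds at C6, which joins its oxygen to a terminal methylene, C7.

Counted from the reactant at its lowest located minimum: electronic energies, gas phase, geometries from B3LYP-D3(BJ)/def2-SVP throughout. This step's barrier reads 49.1 kcal/mol at B3LYP/def2-SVP and 48.5 kcal/mol at B3LYP-D3(BJ)/def2-SVP, a move by -0.6 kcal/mol. Of its class 161 steps are computed alike: for them that move has a median of -0.6 kcal/mol, and eight of ten lie between -1.1 kcal/mol and 0.0 kcal/mol: this step lies inside that span. What to allow for on a next step of this class computed alike: 0.6 kcal/mol around the barrier at B3LYP/def2-SVP with the class's median added, as in eight of ten or more of these steps. For this step too the sum came within the allowance: 48.5 kcal/mol, 0.0 kcal/mol from its barrier at B3LYP-D3(BJ)/def2-SVP.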